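I start with what is drawn. `CC/[CH:2]=[N+:9](/C)[O-:6].C[CH:8]=[CH2:1]>>CC[C@@H:2]1[N:9](C)[O:6][CH2:1][C@@H:8]1C`

C2 carries an ethyl group and one hydrogen, and it is double-bonded to N9. N9 carries a methyl group and O6. The positive formal charge stands on N9, the negative one on O6. In the other molecule, C8 bears a methyl group and C1 is a methylene end.

As drawn, from left to right, this step is a 1,3-dipolar cycloaddition of a nitrone to an alkene.

Two bonds form: C2-C8 and O6-C1. C2-N9 drops to a single bond, and C8-C1 drops to a single bond. The saddle point is exo, and its reacting atoms form a ring of five atoms. The saddle point and the minima on both sides were optimised at B3LYP-D3(BJ)/def2-SVP. Every other level here is a single point on those structures.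

I have three questions. How high is the barrier at the level of the geometry? What does each other level give for this same saddle point? How far does each stand from the reference?

I fix my terms now: unless something else is named, an energy here is an electronic energy at B3LYP-D3(BJ)/def2-SVP in the gas phase and a barrier is counted from the separated molecules.

I take the level of the geometry to begin with. The calculation gives a barrier of 12.7 kcal/mol in electronic energy above the separated molecules at B3LYP-D3(BJ)/def2-SVP in the gas phase. Same structures, another basis set: that single point yields a barrier of 12.2 kcal/mol in electronic energy above the separated molecules at B3LYP-D3(BJ)/6-31G(d)//B3LYP-D3(BJ)/def2-SVP in the gas phase. Now I change the functional and keep that basis set, and I get a barrier of 13.6 kcal/mol in electronic energy above the separated molecules at M06-2X/6-31G(d)//B3LYP-D3(BJ)/def2-SVP in the gas phase. I keep this functional and change the basis set, which brings a barrier of 18.5 kcal/mol in electronic energy above the separated molecules at M06-2X/def2-TZVP//B3LYP-D3(BJ)/def2-SVP in the gas phase. One functional remains, and with it I have a barrier of 19.5 kcal/mol in electronic energy above the separated molecules at ωB97X-D/def2-TZVP//B3LYP-D3(BJ)/def2-SVP in the gas phase.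

Now the reaction energies, in the same sequence. I begin with a reaction energy of -26.6 kcal/mol in electronic energy between the separate, relaxed molecules of the two sides at B3LYP-D3(BJ)/def2-SVP in the gas phase. The next single point yields a reaction energy of -28.3 kcal/mol in electronic energy between the separate, relaxed molecules of the two sides at B3LYP-D3(BJ)/6-31G(d)//B3LYP-D3(BJ)/def2-SVP in the gas phase. Then I have a reaction energy of -36.8 kcal/mol in electronic energy between the separate, relaxed molecules of the two sides at M06-2X/6-31G(d)//B3LYP-D3(BJ)/def2-SVP in the gas phase. After that comes a reaction energy of -28.7 kcal/mol in electronic energy between the separate, relaxed molecules of the two sides at M06-2X/def2-TZVP//B3LYP-D3(BJ)/def2-SVP in the gas phase. The remaining one is a reaction energy of -27.1 kcal/mol in electronic energy between the separate, relaxed molecules of the two sides at ωB97X-D/def2-TZVP//B3LYP-D3(BJ)/def2-SVP in the gas phase.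

Back to the barrier and my third question, one level at a time.

With B3LYP-D3(BJ)/def2-SVP as the reference, B3LYP-D3(BJ)/6-31G(d)//B3LYP-D3(BJ)/def2-SVP moves the barrier, counted from the separated molecules, by no more than 0.5 kcal/mol, in electronic energy in the gas phase: the two values count as about the same.

I go on to the next single point: with B3LYP-D3(BJ)/def2-SVP as the reference, M06-2X/6-31G(d)//B3LYP-D3(BJ)/def2-SVP moves the barrier, counted from the separated molecules, by no more than 0.9 kcal/mol, in electronic energy in the gas phase: the two values count as about the same.

Then the third: with B3LYP-D3(BJ)/def2-SVP as the reference, M06-2X/def2-TZVP//B3LYP-D3(BJ)/def2-SVP gives a barrier, counted from the separated molecules, that is 5.8 kcal/mol higher, in electronic energy in the gas phase.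

I finish with the fourth: with B3LYP-D3(BJ)/def2-SVP as the reference, ωB97X-D/def2-TZVP//B3LYP-D3(BJ)/def2-SVP gives a barrier, counted from the separated molecules, that is 6.8 kcal/mol higher, in electronic energy in the gas phase.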